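On seeing `CC(C)[CH:9]=[O:4].C[C:2](O)([OH:8])[CH3:5]>>C[C:2](O)=[O:8].CC(C)[CH:9]([OH:4])[CH3:5]` the forecaster reasoned that the step would be a shuttle between two carbonyl-type centres, much like a hydride shuttle, with a methyl group travelling in place of a hydrogen.

What do the structures themselves say? Partner A is `C[C:2]([CH3:5])(O)[OH:8]`, which bears C2, C5, H8 and O8, and partner B is `CC(C)[CH:9]=[O:4]`, which bears O4 and C9. C5 is one of the two methyl carbons on C2, and H8 sits on O8. C9 bears the isopropyl group and a double bond to O4. C2-C5 and O8-H8 break, while C5-C9 and H8-O4 form. C2-O8 rises to a double bond and C9-O4 drops to a single bond. The reacting atoms C2, C5, C9, O4, H8 and O8 form a ring of six atoms at the transition state.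

How high should the climb be? The forecaster reasoned that the methyl group must carry its electron pair as a carbanion-like fragment while it is partly bonded to two carbons at once. The forecaster thought a carbon group would manage this worse than a hydrogen because of its directional, poorly bridging orbital. In the forecaster's view nothing would stabilise the negative charge on the travelling methyl group. The forecaster judged that the change of the diol into an acid and the proton relay over the oxygens would help only modestly. The forecaster expected the isopropyl group on C9 to push the barrier up a little further. From all this the forecaster inferred a definite figure for the barrier.

What should the saddle point look like? The forecaster pictured the methyl group roughly midway between C2 and C9. The forecaster expected the proton to stand past the midpoint between the two oxygens, on the side of O4. The forecaster reasoned that a nearly thermoneutral change and a symmetric bridge of the methyl group should make the transition state central.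

Now the energies. Barriers are counted from the complex of the two partners; unless something else is named they are given in electronic energy, in the gas phase, at ωB97M-V/def2-TZVP//B3LYP-D3(BJ)/def2-SVP. The calculation assigns the step a reaction energy of -9.9 kcal/mol in electronic energy between the minima at the two ends of the path at ωB97M-V/def2-TZVP//B3LYP-D3(BJ)/def2-SVP in the gas phase. At this level the calculation thus puts the step further downhill than the nearly thermoneutral change that the forecaster expected. For the climb itself it gives a barrier of 73.4 kcal/mol in electronic energy above the complex of the two partners at ωB97M-V/def2-TZVP//B3LYP-D3(BJ)/def2-SVP in the gas phase. The blind forecast of 62.0 kcal/mol for the barrier in electronic energy above the complex of the two partners at ωB97M-V/def2-TZVP//B3LYP-D3(BJ)/def2-SVP in the gas phase lies 11.4 kcal/mol under the calculated value.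

Where do the atoms stand at the saddle point? On the carbon side, the optimised structure has C2-C5 at 1.53 Å at the reactant end of the path and C2-C5 at 2.23 Å at the transition state. The forecast of 2.15 Å for C2-C5 is 0.08 Å shorter than the calculated value and counts as a hit. The contact of the methyl carbon with the aldehyde carbon is C5-C9 at 2.29 Å, on the way to C5-C9 at 1.53 Å at the product end of the path. On the oxygen side, the proton starts with O8-H8 at 0.98 Å at the reactant end of the path and reaches O8-H8 at 1.16 Å at the transition state. Its new partner ends the path with H8-O4 at 0.97 Å at the product end of the path, and the saddle point has H8-O4 at 1.21 Å at the transition state. The forecast of 1.20 Å for H8-O4 is 0.01 Å shorter than the calculated value and counts as a hit.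

Which frontier orbitals face each other? The calculation places the HOMO of partner A at -7.3 eV at B3LYP-D3(BJ)/def2-SVP opposite the LUMO of partner B at -0.7 eV at B3LYP-D3(BJ)/def2-SVP. The other pairing puts the HOMO of partner B at -6.9 eV at B3LYP-D3(BJ)/def2-SVP opposite the LUMO of partner A at 0.9 eV at B3LYP-D3(BJ)/def2-SVP. The gap from the HOMO of partner A to the LUMO of partner B at B3LYP-D3(BJ)/def2-SVP, 6.5 eV, is smaller than the gap from the HOMO of partner B to the LUMO of partner A at B3LYP-D3(BJ)/def2-SVP, 7.8 eV.

What moves in the mode that crosses the saddle point? The structure carries a single imaginary frequency of 1079i cm-1, and the path runs in one stage. H8-O4 makes up 49% of the stretching of the four forming and breaking bonds in the imaginary mode, and O8-H8 makes up 45% of the stretching of the four forming and breaking bonds in the imaginary mode. C2-C5 makes up 3% of the stretching of the four forming and breaking bonds in the imaginary mode, and C5-C9 makes up 3% of the stretching of the four forming and breaking bonds in the imaginary mode.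

How far have the bonds come? By bond order is meant the Wiberg bond order in the IAO basis, by charge the IAO charge, at B3LYP-D3(BJ)/def2-SVP. The bond order of C5-C9 at the transition state, 0.37, and that of H8-O4, 0.40, are about the same, and the bond order of C2-C5 at the transition state, 0.41, and that of O8-H8, 0.45, are about the same. The two bonds that change their order show a bond order of 1.36 for C2-O8 at the transition state and a bond order of 1.45 for C9-O4. C2-C5 has covered 59% of the way to its product bond order, and C5-C9 has covered 37% of the way to its product bond order. O8-H8 has covered 46% of the way to its product bond order, and H8-O4 has covered 44% of the way to its product bond order. O8-H8 and H8-O4 are about equally far along at the transition state. The four forming and breaking bonds have made 46% of their change in bond order on average at the transition state, with a synchronicity of 0.91 at the transition state. As for the position of the saddle point along the path, the blind forecast that the transition state would be central holds: the transition state is central.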